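`NC(=O)[CH2:11]/[CH:3]=[CH:1]\[CH:2]=[CH:8]/[CH:5]=[CH2:4]>>NC(=O)/[CH:11]=[CH:3]/[CH:1]=[CH:2]\[CH:8]=[CH:5]/[CH3:4]`

`C1CCC([CH2:11]/[CH:3]=[CH:1]\[CH:2]=[CH:8]/[CH:5]=[CH2:4])C1>>C1CCC(/[CH:11]=[CH:3]/[CH:1]=[CH:2]\[CH:8]=[CH:5]/[CH3:4])C1`

Read from left to right, both reactions drawn here are of one class: each is a [1,7]-sigmatropic hydrogen shift.

The single change between the two structures is the group on C11: the carbamoyl member carries a primary amide there, a carbon with a doubly bonded oxygen and an amino nitrogen, and the cyclopentyl member carries a saturated ring of five carbons, joined through one ring carbon. Everything else in the two molecules is drawn alike. Each is an open chain of seven carbons, running C4, C5, C8, C2, C1, C3, C11. Its three double bonds are C5-C4, C2-C8 and C3-C1. C4 is a terminal methylene, and C11 is a saturated carbon holding H11 and the group. In both reactions the H11-C11 bond breaks and the H11-C4 bond forms. C11-C3, C1-C2 and C8-C5 each rise to a double bond, and C3-C1, C2-C8 and C5-C4 each drop to a single bond. The changed group sits directly on C11, the atom whose bond to H11 breaks. Each product is again a chain of seven carbons with three double bonds: C4 is now a methyl end holding the former H11, and C11 is a doubly bonded carbon bearing the carbamoyl group in one product and the cyclopentyl group in the other.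

Which barrier is the lower is said only for gaps over 1.0 kcal/mol; the zero of both barriers is the reactant at its lowest located minimum; the geometries come from the gas phase for both media; the barriers are told in electronic energy, all of them at B3LYP-D3(BJ)/def2-SVP.

For the carbamoyl member the barrier in the gas phase is 18.9 kcal/mol, for the cyclopentyl member it is 20.6 kcal/mol; the carbamoyl member's is the lower by 1.7 kcal/mol.

The carbamoyl member's barrier stands at 18.9 kcal/mol and the cyclopentyl member's at 21.0 kcal/mol in a conductor-like polarizable continuum model of toluene; the gap is 2.1 kcal/mol, and the lower barrier is the carbamoyl member's.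

The carbamoyl member's barrier moves by 0.0 kcal/mol from the gas phase to the conductor-like model of toluene, the cyclopentyl member's by +0.4 kcal/mol; the gap, the cyclopentyl member's barrier less the carbamoyl member's, goes from +1.7 kcal/mol to +2.1 kcal/mol: a move of 0.4 kcal/mol.

With 164 pairs of 66 reactions of this class counted, a gap moves by 0.1 kcal/mol in the median where a barrier moves by 0.3 kcal/mol (sizes alone), and by 0.3 kcal/mol or less in eight pairs of ten; the order that is called in the gas phase, in 102 pairs, stands in the conductor-like model of toluene in 98, is turned round in none and is too close to call in 4; this pair is among those counted.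

Where a further pair of the class comes in, the estimate of the gap in the conductor-like model of toluene is the gap in the gas phase, to within 0.3 kcal/mol in eight cases of ten; a barrier by itself moves by 0.3 kcal/mol in the median, at least twice as far as a gap (0.1 kcal/mol); how true the continuum model is lies outside these numbers.

For this pair the gap's move is 0.4 kcal/mol: beyond the 0.3 kcal/mol of eight in ten; the order of the two holds, with the carbamoyl member the lower in the gas phase as in the conductor-like model of toluene.

How often such an estimate holds was counted on some computed cases of the class; for further cases it may hold less often.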